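The forecaster could see the structures and the bonds that change. It could see no number from the calculation. I stand where it stood, with this on the page: `C[C@@H]1C(C[C@@]2([C@H](CC(=O)C=C2C)[C@@]1(C)CC[C@H](C)C[C:4](=O)[O-:9])C)=O.[CH3:1][Br:7]>>C[C@H](C[C:4]([O:9][CH3:1])=O)CC[C@]1(C)[C@H]2CC(C=C(C)[C@]2(C)CC(=O)[C@H]1C)=O.[Br-:7]`. The drawing shows a halide displacement at carbon by a carboxylate.

I read the drawing. The substrate carries a long side chain, and that chain ends in a carboxylate with C4 at its centre and the formal charge on O9. The bromomethane is C1 with three hydrogens and Br7. O9-C1 forms and C1-Br7 breaks. The product side shows a neutral methyl ester and a bromide ion.

Now the forecaster's reasoning. The forecaster reasoned that an anion and a polar alkyl halide would attract strongly. It expected the electronic energy of the saddle point to lie close to that of the separated partners. The forecaster thought a carboxylate would be a fairly weak nucleophile, so that value should not be deeply negative. The forecaster argued that joining two molecules into one should add a clear penalty in free energy. It also thought that contacts stabilising the charge inside the substrate would be partly lost at the transition state. The forecaster concluded that the free energy barrier should be positive.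

On geometry the forecaster reasoned that the step should release energy, with bromide a very stable leaving anion. It expected a somewhat early transition state as a result. It expected C1-Br7 to be stretched moderately from its normal length. It expected O9-C1 to be long at that point.

I turn to the calculation. The source of both geometries and energies is a neural network potential, OrbMol v2. Gas-phase free energy (low modes treated after Grimme, 298 K, 1 atm) is meant, measured from the isolated molecules, if nothing else is said.

I take the height of the step now. I have a barrier of 17.2 kcal/mol. The blind guess of 10.0 kcal/mol for the barrier lies 7.2 kcal/mol under the calculated value. The step as a whole comes with a 4.3 kcal/mol reaction energy, between the separated, relaxed molecules of the two sides. Measured that way and at this level, the forecaster's guess that the step would release energy does not hold. The barrier is that of one starting conformer.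

Next, the shape of the saddle point. The three reacting atoms stand with O9-C1-Br7 at 177° at the saddle. Bond orders (Wiberg) and charges are those of GFN2-xTB. I note an O9-C1 bond order of 0.33 in the transition structure and a C1-Br7 bond order of 0.58. The carboxylate carbon comes in too, with a C4-O9 bond order of 1.41. On charge, the substrate has given up charge at the transition state, and the bromomethane has taken up charge at the transition state.

Now the lengths, one bond at a time. The ester in the product has O9-C1 at 1.44 Å at the product end. The saddle point shows an O9-C1 distance of 2.00 Å in the transition structure. The forecast of 2.05 Å for O9-C1 is 0.05 Å longer than the calculated value.

The carbon-bromine bond is next. The bromomethane has C1-Br7 of length 1.96 Å at the reactant end. The optimised saddle point shows C1-Br7 of length 2.37 Å at the saddle. The forecast of 2.33 Å for C1-Br7 is 0.04 Å shorter than the calculated value. The potential was fitted to ωB97M-V with def2-TZVPD. The uphill reaction energy belongs to the gas phase, where nothing solvates the small halide ion; in a polar solvent such an alkylation as a rule runs downhill.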